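The bonds to be made and broken are read from `CC[S@@:3](=O)C(F)F.Clc1ccc([C:7](=[O:9])[O:5][OH:8])cc1>>CC[S@@:3](=O)(C(F)F)=[O:8].Clc1ccc([C:7]([OH:9])=[O:5])cc1`: S3-O8 and H8-O9 form, O8-H8 and O8-O5 break. As drawn, from left to right, this step is an oxidation of a sulfoxide to a sulfone by a peracid. The barrier is computed for the neutral sulfoxide and the neutral peracid in the gas phase, so it gives no rate, and this step alone does not show how a sulfoxide compares with its sulfide. The sulfoxide `CC[S@@:3](=O)C(F)F` has S3 as its reacting atom, a stereocentre as drawn, bonded to an ethyl group, a difluoromethyl group and one oxygen drawn with a double bond. The two fluorines stand on the carbon attached directly to S3, and the ethyl group reaches S3 through its methylene carbon. The peracid `[O:9]=[C:7]([O:5][OH:8])c1ccc(Cl)cc1` is built on a six-membered benzene ring, with a chlorine in the para position to the carbon that bears the peracid group. In that group C7 carries O9 by a double bond and O5 by a single bond; O5 is joined to O8, and O8 carries H8. O8 is thus the outer oxygen of the peroxide link, and it is the atom that S3 receives. O8 parts from both O5 and H8, and H8 passes to O9, the carbonyl oxygen of the peracid. C7-O9 drops to a single bond and O5-C7 rises to a double bond. What is new in the products is a second oxygen, O8, drawn double to S3 in the sulfone `CC[S:3](=O)(=[O:8])C(F)F`, and a carboxylic acid group in `[O:5]=[C:7]([OH:9])c1ccc(Cl)cc1`, with the former H8 on O9 and O5 as its carbonyl oxygen. Geometries from B3LYP-D3(BJ)/def2-SVP; on them electronic energies in the gas phase, barriers from the separated molecules. This step's barrier reads 7.1 kcal/mol at B3LYP-D3(BJ)/def2-SVP and 9.0 kcal/mol at B3LYP-D3(BJ)/def2-TZVP, a move by +1.9 kcal/mol. Eight of ten of the 44 steps of its class computed alike show a move between +0.3 kcal/mol and +1.9 kcal/mol, with a median of +1.0 kcal/mol: this step lies at the upper edge of that span. The barrier at B3LYP-D3(BJ)/def2-TZVP of a next step computed alike is estimated by its barrier at B3LYP-D3(BJ)/def2-SVP with the class's median added, give or take 0.9 kcal/mol: it held in eight of ten or more of these steps. If nothing is added, this step's barrier at B3LYP-D3(BJ)/def2-SVP is 1.9 kcal/mol off the one at B3LYP-D3(BJ)/def2-TZVP; once the median is added the distance is 0.9 kcal/mol (the sum: 8.1 kcal/mol): within the allowance. This step is itself among the 44 steps counted.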